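Which bonds have to be made and broken in `C[C:8]#[C:7]C.c1ccc2c(c1)O[B:3]([Cl:5])O2>>C/[C:8](=[C:7](\C)[Cl:5])[B:3]1Oc2ccccc2O1`? C8-B3 forms, C7-Cl5 forms, and B3-Cl5 breaks. As drawn, from left to right, this step is a haloboration of an alkyne, boron and the halogen adding to one side over four centres. What are you starting from? `C[C:8]#[C:7]C` is a chain of four carbons with the triple bond C8-C7 at its centre, and C8 and C7 each carry one methyl group. And the partner? `[Cl:5][B:3]1Oc2ccccc2O1` has boron, B3, bonded to Cl5 and to two oxygen atoms. Those oxygens sit on neighbouring carbons of a benzene ring. B3, the two oxygens and those two carbons make up a five-membered ring. What is new in `C/[C:7]([Cl:5])=[C:8](\C)[B:3]1Oc2ccccc2O1`? C8 now bears B3 beside its methyl group, and C7 bears Cl5 beside its methyl group. The bond C8-C7 is a double bond here, and as drawn B3 and Cl5 stand on the same side of it. On geometries from B3LYP-D3(BJ)/def2-SVP throughout: electronic energies in the gas phase, with barriers from the separated molecules. From B3LYP-D3(BJ)/def2-SVP to ωB97M-V/def2-TZVP this step's barrier goes from 20.8 kcal/mol to 25.6 kcal/mol: by +4.8 kcal/mol. Of its class 53 steps are computed alike: for them that move has a median of +4.2 kcal/mol, and eight of ten lie between +2.6 kcal/mol and +4.9 kcal/mol: this step lies inside that span. Take the barrier at B3LYP-D3(BJ)/def2-SVP of a next step computed alike and add the median of its class; the barrier at ωB97M-V/def2-TZVP should lie within 1.6 kcal/mol of that: in the class itself that held for eight of ten or more of the steps. With nothing added this step's barriers at B3LYP-D3(BJ)/def2-SVP and at ωB97M-V/def2-TZVP lie 4.8 kcal/mol apart; once the median is added the distance is 0.6 kcal/mol (the sum: 25.0 kcal/mol): within the allowance. The 53 steps counted include this step.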